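This case begins at the reactant end of the path, with every bond of the reactant as drawn. The reaction, with labels on the reacting atoms, is `CCC[C:4](=[O:5])[C:6](C)=[C:8](C)[CH3:9]>>CCC/[C:4]([OH:5])=[C:6](\C)[C:8](C)=[CH2:9]`.

In the reactant, C4 carries the carbonyl oxygen O5 and a propyl chain, and C4 is joined to C6. C6 bears a methyl group and is double-bonded to C8. C8 in turn bears a methyl group and the methyl carbon C9, and H9 is one of the hydrogens on C9. The chain C9, C8, C6, C4, O5 links the atom that gives up H9 to the atom that receives it, and it runs over five heavy atoms. No ring is drawn on either side.

Two bonds are drawn as forming or breaking: H9-C9 breaks and H9-O5 forms. The skeleton between them is redrawn as well. C4-O5 drops to a single bond, C6-C4 rises to a double bond, C8-C6 drops to a single bond and C9-C8 rises to a double bond. The drawing on the right thus has a hydroxyl group on C4 and a methylene end at C9.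

The step drawn here, read from left to right, is a [1,5] sigmatropic shift of hydrogen from a methyl group, cis to the carbonyl group, to the oxygen of an enone or enal, giving a dienol.

Energies and bond orders enter from here on. Throughout, energies are given in electronic energy at B3LYP-D3(BJ)/def2-SVP in the gas phase and a barrier is counted from the minimum at the reactant end of the path, unless something else is named. In the same way, by bond order is meant the Wiberg bond order in the IAO basis.

The atoms to watch along the path are H9, C9 and O5: the point at 5% of the stretch of the path in which the bonds change has an electronic energy at B3LYP-D3(BJ)/def2-SVP in the gas phase of 9.1 kcal/mol above the minimum at the reactant end of the path, with 1.80 Å for H9-O5 (bond order 0.05), 1.10 Å for H9-C9 (0.88).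

Where does the transition state lie? Early or late is judged here by the bond orders: on average the two forming and breaking bonds have come 55% of their way at the transition state (early under 40%, late over 60%), which makes it central; the place on the way, in per cent of the stretch, is a second measure. By that second measure, 43% of the stretch of the path in which the bonds change lies before the transition state.

What distances does the saddle point carry at H9, C9 and O5? There, the point at 43% of the stretch of the path in which the bonds change has an electronic energy at B3LYP-D3(BJ)/def2-SVP in the gas phase of 26.7 kcal/mol above the minimum at the reactant end of the path, with 1.23 Å for H9-O5 (bond order 0.43), 1.40 Å for H9-C9 (0.42).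

How high is the barrier? The climb comes out as a 26.7 kcal/mol barrier at B3LYP-D3(BJ)/def2-SVP in the gas phase, in electronic energy, above the minimum at the reactant end of the path. Right beside it stands a 29.3 kcal/mol barrier at ωB97M-V/def2-TZVP//B3LYP-D3(BJ)/def2-SVP in the gas phase, in electronic energy, above the minimum at the reactant end of the path.

The path has a single stage.

On the product side of the saddle point, the labels to read are again H9-O5 and H9-C9: the point at 76% of the stretch of the path in which the bonds change has an electronic energy at B3LYP-D3(BJ)/def2-SVP in the gas phase of 18.4 kcal/mol above the minimum at the reactant end of the path, with 0.99 Å for H9-O5 (bond order 0.73), 1.74 Å for H9-C9 (0.11).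

The path goes on beyond the point at 76% of that stretch: the energy there is still 7.4 kcal/mol above the minimum at the product end of the path. The step as a whole carries an 11.0 kcal/mol reaction energy at B3LYP-D3(BJ)/def2-SVP in the gas phase, in electronic energy, between the minima at the two ends of the path.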